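In `CC(C)(c1c(F)c(F)c(F)c(F)c1F)[S@@H+:9][SiH2-:2]>>CC(C)(c1c(F)c(F)c(F)c(F)c1F)[S:9][SiH3:2]`, the sulfur S9 carries a hydrogen, H9, a silicon, Si2, and a saturated carbon with two methyl groups and a pentafluorophenyl ring, while Si2 carries two further hydrogens. The step drawn here, read from left to right, is a shift of a hydrogen from sulfur to silicon in the Lewis adduct of a silylene with a single thiol molecule, the second half of the insertion into the S-H bond, computed in the gas phase. The reactant is drawn with two formal charges, plus on S9 and minus on Si2, and these two charged atoms are bonded directly to each other. S9 has three neighbours, and Si2, with its two hydrogens and S9, has three as well. The saturated carbon on S9 bears no hydrogen. The pentafluorophenyl ring on that carbon is six-membered and has fluorine at all five positions other than the point of attachment, including the two positions next to it. One bond forms and one breaks: Si2-H9 forms and S9-H9 breaks, with H9 passing between two atoms that are already bonded to each other. New in the product is a silyl group: Si2 now bears three hydrogens besides S9. S9 now has two neighbours, Si2 and the saturated carbon, and neither S9 nor Si2 bears a formal charge. Electronic energies in the gas phase, barriers from the reactant at its lowest located minimum; both levels on geometries from B3LYP-D3(BJ)/def2-SVP. This step's barrier is 18.4 kcal/mol at B3LYP-D3(BJ)/def2-SVP and 21.4 kcal/mol at ωB97M-V/def2-TZVP: it moves by +3.0 kcal/mol. The moves of 141 steps computed alike in its class have the median +3.7 kcal/mol; eight of ten moves range from +2.9 kcal/mol to +4.8 kcal/mol: this step lies inside that span. To estimate the barrier at ωB97M-V/def2-TZVP of a next step computed alike, take its barrier at B3LYP-D3(BJ)/def2-SVP, add the median of the class and keep 1.1 kcal/mol as allowance; eight of ten or more of the counted steps lay inside. For this step the sum of 18.4 kcal/mol and the median is 22.1 kcal/mol; the barrier at ωB97M-V/def2-TZVP is 21.4 kcal/mol, 0.7 kcal/mol away, within the allowance; without the median the distance is 3.0 kcal/mol. This step belongs to the 141 steps counted.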